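How far along its path does the saddle point of this step lie, and where does that stand among steps of its kind?

Start with the ring of atoms in which the bonds change, a ring of five reacting atoms at the saddle point, labelled in the reaction as drawn: `C=CC[N+:8](=[CH2:7])[O-:9].CO[C:3](C)=[CH2:4]>>C=CC[N:8]1[CH2:7][CH2:4][C@@:3](C)(OC)[O:9]1`. The step drawn here, read from left to right, is a 1,3-dipolar cycloaddition of a nitrone to an alkene.

Let us walk round that ring, which belongs to the endo transition state. It runs from C7 to N8, on to O9, across to C3, on to C4 and back across to C7. Two of its links belong to the nitrone: C7 is double-bonded to N8, and N8 is singly bonded to O9. In that molecule N8 carries a formal positive charge and O9 a formal negative charge. One link belongs to the alkene: C3 is double-bonded to C4. The two remaining links are the new ones.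

Now read the changes off the drawing. C7-C4 forms, joining the methylene carbon of the nitrone to the methylene end of the alkene. O9-C3 forms, joining the nitrone oxygen to the other alkene carbon. C7-N8 drops to a single bond, and C4-C3 drops to a single bond. N8 and O9 stay joined to each other, and the product is drawn with neither formal charge.

Next, look at what the reacting atoms bear. C7 has two hydrogens besides its bond to N8, and C4 has two hydrogens besides its bond to C3. N8 bears an allyl group, attached through its methylene carbon. The terminal carbon-carbon double bond of that group stands unchanged in the product. C3 bears a methyl group and a methoxy group, whose oxygen is attached directly to C3. In the product, C3 holds four different neighbours: the methyl group, the methoxy group, O9 and C4. It is drawn there as a stereocentre, within a saturated ring of N8, C7, C4, C3 and O9.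

Counted from the complex of the two partners, the energies are electronic, at B3LYP-D3(BJ)/def2-SVP in the gas phase; how far a bond has come is measured by the share made of its change in Wiberg bond order from end to end of the path. The barrier comes to 13.8 kcal/mol, the reaction energy to -28.2 kcal/mol. At the saddle point C7-C4 measures 2.15 Å (bond order 0.39) and O9-C3 measures 2.30 Å (bond order 0.23). 32%: so far, on the mean, the two forming bonds have come at the saddle point; over 415 steps of the class, computed alike, the median is 39%, and the middle eight tenths run from 30% to 42%: this step lies inside that span. Halved at the median of their reaction energies, -20.9 kcal/mol, these steps show a median of 37% at the saddle points of the more downhill half and of 41% in the other half: in this class the bonds have come less far at the saddle points of the more downhill steps; this step is of the more downhill half. From class to class: of the 87 classes computed alike, the third whose median reaction energies are the most downhill (-107.9 kcal/mol to -31.5 kcal/mol) has its classes' saddle points at a median of 27%, the middle third 39%, the third at the uphill end (-9.5 kcal/mol to +39.7 kcal/mol) 51%; this step's class, at -20.9 kcal/mol, is of the middle third; for related steps textbooks know this direction, the more downhill the earlier the saddle point, as the Hammond postulate. Within 9 points of the median of this step's class: there lie eight of ten or more of its steps, and so much a next step of the class has to allow for; less far the more downhill that next step is. Endo and exo go by the alkene's methyl group here, and not by its ether group.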